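How high is the barrier for `C[C:3](F)=[CH2:4].C1CCC([C:6](=[O:7])[O:9][OH:1])C1>>C[C@:3]1(F)[CH2:4][O:1]1.C1CCC([C:6]([OH:7])=[O:9])C1`, and what does the transition state look like?

Start with the first thought of a forecaster who saw only the structures: O1 would pass to both alkene carbons at once while H1 moved across to O7. The two alkene carbons are unequal: C3 bears a methyl group and a fluorine, and C4 is a methylene end. The forecaster reasoned that both substituents on C3 would help it carry positive charge. The forecaster expected the oxygen to approach unevenly, with C3-O1 the longer of the two carbon-oxygen contacts at the transition state. The forecaster argued that the inductive pull of fluorine would weaken the double bond as a nucleophile, and it thought that the methyl group would partly make up for this. It expected a barrier above that of a plain alkyl alkene. The forecaster reasoned that H1 would lag behind the oxygen, still mostly bound to O1 with H1-O7 only partly formed. The forecaster pictured the peroxide bond stretched but unbroken and the carbon-oxygen bonds short of their final lengths, and it concluded that the transition state would sit at a central position.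

Now let us go through the calculation patiently, one item at a time. The step drawn here, read from left to right, is an epoxidation of an alkene by a peracid (the Prilezhaev reaction). Partner A is `[CH2:4]=[C:3](C)F`, which bears C3 and C4, and partner B is `[O:7]=[C:6]([O:9][OH:1])C1CCCC1`, which bears O1, H1, C6, O7 and O9. The path has a single stage.

Look at the product side. O1 is joined to both C3 and C4 in a ring, so C3-O1 and C4-O1 form, and C4-C3 drops to a single bond; in partner B, C6-O7 drops to a single bond and O9-C6 rises to a double bond. Begin with the new bond at C3. The optimised saddle point has C3-O1 measuring 2.08 Å at the transition state, set against C3-O1 measuring 1.40 Å at the product end of the path. The blind forecast of 2.25 Å for C3-O1 at the transition state came out 0.17 Å too long. At C4, C4-O1 at the transition state, 2.04 Å, is shorter than C3-O1, 2.08 Å.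

Now take H1 on its move from O1 to O7, where the structure has O1-H1 measuring 1.02 Å at the transition state and H1-O7 measuring 1.59 Å. The forecast of 1.55 Å for H1-O7 came out 0.04 Å too short, which counts as a hit.

The peroxide bond O1-O9 breaks in this step. The path has O1-O9 measuring 1.43 Å at the reactant end of the path and O1-O9 measuring 1.86 Å at the transition state.

How far has each bond come at the saddle point? By bond order is meant the Wiberg bond order in the IAO basis, by charge the IAO charge, at B3LYP-D3(BJ)/def2-SVP. The remaining bonds of the drawing carry a bond order of 1.45 for C4-C3 at the transition state, a bond order of 1.35 for O9-C6 and a bond order of 1.54 for C6-O7. C4-O1 has made 38% of its change in bond order, and C3-O1 has made 27% of its change in bond order. H1-O7 has made 16% of its change in bond order, and O1-H1 has made 12% of its change in bond order. O1-O9 has made 49% of its change in bond order. On average the several forming and breaking bonds stand at 29% of their change in bond order. The blind forecast that the transition state would be central does not hold: the transition state is early.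

That leaves the energies, which need a convention. Unless something else is named, barriers are counted from the complex of the two partners and given in electronic energy with zero-point energy, in the gas phase, at ωB97M-V/def2-TZVP//B3LYP-D3(BJ)/def2-SVP. Bending each partner into its saddle-point shape has a price, and the electronic distortion energy of partner A at B3LYP-D3(BJ)/def2-SVP in the gas phase, 1.8 kcal/mol, is smaller than that of partner B, 28.5 kcal/mol. Against that stands an electronic interaction energy of -17.0 kcal/mol between the two distorted partners at the transition state at B3LYP-D3(BJ)/def2-SVP in the gas phase. The whole step, from one minimum to the other, comes with a reaction energy of -53.5 kcal/mol in electronic energy with zero-point energy between the minima at the two ends of the path at ωB97M-V/def2-TZVP//B3LYP-D3(BJ)/def2-SVP in the gas phase. For the climb itself, with the saddle point and the minima on both sides kept as optimised at B3LYP-D3(BJ)/def2-SVP, the barrier in electronic energy with zero-point energy above the complex of the two partners in the gas phase comes to 19.1 kcal/mol at B3LYP-D3(BJ)/def2-SVP, 18.4 kcal/mol at B3LYP-D3(BJ)/def2-TZVP, 21.9 kcal/mol at PBE0-D3(BJ)/def2-SVP, 21.3 kcal/mol at PBE0-D3(BJ)/def2-TZVP and 28.3 kcal/mol at ωB97M-V/def2-TZVP. The blind forecast of 17.0 kcal/mol for the barrier in electronic energy with zero-point energy above the complex of the two partners at ωB97M-V/def2-TZVP//B3LYP-D3(BJ)/def2-SVP in the gas phase came out 11.3 kcal/mol too low.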